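Five atoms make up the ring in which the bonds change at the transition state of `C[CH:7]=[N+:2]=[N-:8].CN(C)[CH:3]=[CH2:6]>>CN(C)[C@H:3]1[C@H:7](C)[N:2]=[N:8][CH2:6]1`. They are C7, N2 and N8 of the diazo group and C3 and C6 of the carbon-carbon double bond. In `C[CH:7]=[N+:2]=[N-:8]` a chain of three atoms runs from C7, which bears a methyl group and one hydrogen, through N2, drawn with a formal positive charge, to the terminal N8, drawn with a formal negative charge. In `[CH2:6]=[CH:3]N(C)C` C3 carries the dimethylamino group and one hydrogen, and C6 is a methylene end. The two end atoms of the chain, C7 and N8, and the two atoms of the double bond, C3 and C6, are the places where a new bond can start. Which end meets which? The drawn product `C[C@@H:7]1[N:2]=[N:8][CH2:6][C@H:3]1N(C)C` answers that: C7 is joined to C3, and N8 is joined to C6. The methyl group and the dimethylamino group therefore stand on neighbouring ring atoms, and the methylene carbon lies between C3 and N8. The product is a five-membered ring of three carbons and two nitrogens, and it carries no formal charges. C3 and C7 are stereocentres in it, each with one hydrogen. C7-C3 and N8-C6 form in the same step. In that step C7-N2 drops to a single bond and C3-C6 drops to a single bond. N2-N8 is drawn double on both sides of the arrow.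

No structure was relaxed in a solvent: each number there rests on single points at the gas-phase geometries and is set against the gas phase; energies are electronic, at B3LYP-D3(BJ)/def2-SVP, the barrier counted from the complex of the two partners; 0.5 kcal/mol or less counts as about the same. For this step the calculation gives a barrier of 22.1 kcal/mol in the gas phase. In acetonitrile the conductor-like model leaves the barrier unchanged to the tenth of a kcal/mol and SMD leaves it unchanged to the tenth of a kcal/mol: both count as about the same as in the gas phase. In toluene the conductor-like model leaves the barrier unchanged to the tenth of a kcal/mol and SMD raises it by 0.1 kcal/mol: both count as about the same as in the gas phase. In the conductor-like model the barrier comes out about the same in acetonitrile and in toluene: 0.0 kcal/mol apart. By charge is meant the IAO charge. The labelled atoms are C7, N2 and N8 of the diazo group and C3 and C6 of the carbon-carbon double bond, and at them C7-C3 and N8-C6 form while C7-N2 and C3-C6 drop to single bonds. The labelled atoms bear 0.32 e less charge, whatever its sign, at the transition state than at the reactant end of the path. In every 100 steps computed alike whose labelled atoms bear over 0.10 e less charge, signs aside, at the transition state, acetonitrile in the conductor-like model lowers the barrier in 31, raises it in 33 and leaves it about the same in 36: this step belongs to the 36 with about the same barrier; in SMD acetonitrile leaves this step's barrier about the same.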